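`C=[C:6]=[CH:5][CH:2](N)[OH:9]`

C6-O9 has to form and C2-O9 has to break, in `C=[C:6]=[CH:5][CH:2](N)[OH:9]>>C=[C:6]([OH:9])/[CH:5]=[CH:2]\N`. A carbon-oxygen bond forms, a carbon-oxygen bond breaks, a carbon-carbon single bond becomes a double bond and a carbon-carbon double bond becomes a single bond: this step and the other members of its class, steps that start from one molecule, taken from two public data sets and computed anew, share this pattern of bonds. The class takes in which changing bonds share an atom and leaves out all else in a structure; in size the members go up to 10 non-hydrogen atoms.

The starting molecule is an allene. A methylene end is double-bonded to C6, and C6, the central allene carbon, is double-bonded to C5 and bears no hydrogen. C5 carries one hydrogen and a single bond to C2. C2 is a saturated carbon with four partners: C5, one hydrogen, an amino group and the hydroxyl oxygen O9. O9 and C6 are not bonded in the drawing of the reactant; the chain O9, C2, C5, C6 links them. In the step the hydroxyl group changes carbons. In the same step C6-C5 drops to a single bond and C5-C2 rises to a double bond. At the saddle point the reacting atoms C6, C5, C2 and O9 form a ring of four atoms. The product is a diene and an enol: C6 now bears the hydroxyl group, and C2 bears the amino group and one hydrogen on the new C5-C2 double bond, with the amino group and C6 cis across it.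

The two barriers told here count from the minimum at the reactant end of the path; in this class one molecule passes through the saddle point; all at B3LYP-D3(BJ)/def2-SVP in the gas phase, the geometries and harmonic frequencies too. The zero-point energy is the vibrational energy left at absolute zero; the saddle point's share less the starting point's is added to the electronic barrier. This step has an electronic barrier of 52.9 kcal/mol; with zero-point energy it stands at 50.9 kcal/mol: a correction of -2.0 kcal/mol. 284 steps counted for the class: a median correction of -2.5 kcal/mol, four in five between -3.2 kcal/mol and -1.6 kcal/mol; this step's correction lies inside that range. With 2.5 kcal/mol taken off, the electronic barrier met the barrier with zero-point energy within 0.9 kcal/mol in at least four of five counted steps; the same serves for a further step of the class. Here: 52.9 kcal/mol less 2.5 kcal/mol leaves 50.4 kcal/mol, against 50.9 kcal/mol computed: 0.5 kcal/mol apart, inside the margin.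

How often such an estimate holds was counted on some computed cases of the class; for further cases it may hold less often.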